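`Fc1ccccc1[C:1]#[N+:5][S-:2].C[CH:3]=[CH2:8]`

I start with what is drawn. In `Fc1ccccc1[C:1]#[N+:5][S-:2]` a phenyl ring with a fluorine beside its point of attachment sits on C1. C1 is tied to N5, and N5 carries S2 at the end of the chain. In the alkene, C3 and C8 share the double bond, and C8 is a bare methylene end. I commit to the bonds: C1-C8 forms, S2-C3 forms, C8-C3 drops to a single bond, and C1-N5 drops to a double bond. The product `C[C@@H:3]1[CH2:8][C:1](c2ccccc2F)=[N:5][S:2]1` is a five-membered ring.

Now the one change. It sits directly on C3, an atom that takes a new bond: a methyl group in `C=CC`, a thiazol-2-yl ring in `C=Cc1nccs1`. That ring is attached through its carbon between nitrogen and sulfur. Everything else is identical.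

What should that do? The forecaster reasoned that the barrier should drop as conjugation lowers the alkene's unoccupied orbital. The forecaster thought that the methyl group would offer no such conjugation. It reasoned that the thiazol-2-yl ring would extend conjugation over the alkene and would spread charge that builds at C3. The forecaster expected the added size at C3 to cost little. It concluded that conjugation should dominate, and that the thiazol-2-yl member would have the lower barrier by a gap of the kind usual for putting a conjugating ring in place of an alkyl group.

The level is ωB97M-V/def2-TZVP//B3LYP-D3(BJ)/def2-SVP in the gas phase and the energies are given in electronic energy, unless something else is named; a barrier is counted from the separated molecules. The blind forecast that the thiazol-2-yl member would have the lower barrier holds: the barrier in electronic energy above the separated molecules at ωB97M-V/def2-TZVP//B3LYP-D3(BJ)/def2-SVP in the gas phase for the methyl member, 9.6 kcal/mol, is higher than that for the thiazol-2-yl member, 7.7 kcal/mol. As to the size, the blind forecast of 3.0 kcal/mol for the gap by which the thiazol-2-yl member would lie below the other, both barriers taken in electronic energy above the separated molecules at ωB97M-V/def2-TZVP//B3LYP-D3(BJ)/def2-SVP in the gas phase, came out 1.1 kcal/mol too large, which counts as a hit. Set side by side, the barrier in electronic energy above the separated molecules at ωB97M-V/def2-TZVP//B3LYP-D3(BJ)/def2-SVP in the gas phase of the thiazol-2-yl member lies 1.9 kcal/mol below that of the methyl member.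

Next I look inside each transition state. By bond order is meant the Wiberg bond order in the IAO basis, at B3LYP-D3(BJ)/def2-SVP. The transition state is early in both members. The change sits on C3. I ask about S2-C3, then about C1-C8. On these bonds, the two members are about the same in the mean share of their change in bond order that the two forming bonds have made, the share of its change in bond order that C1-C8 has made and the share of its change in bond order that S2-C3 has made, all at the transition state. I turn to how evenly the two bonds move, and the synchronicity at the transition state of the thiazol-2-yl member, 0.83, is smaller than that at the transition state of the methyl member, 0.92.

Then where the step ends. With the ring closed, the reaction energy in electronic energy between the separate, relaxed molecules of the two sides at ωB97M-V/def2-TZVP//B3LYP-D3(BJ)/def2-SVP in the gas phase for the methyl member, -53.3 kcal/mol, is lower than that for the thiazol-2-yl member, -51.1 kcal/mol. Last, I go back to the barriers, and the barrier in electronic energy above the separated molecules at B3LYP-D3(BJ)/def2-SVP in the gas phase for the thiazol-2-yl member, 2.5 kcal/mol, is lower than that for the methyl member, 5.4 kcal/mol.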